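`C[C:2](=[CH2:9])[C:4](C)=[CH2:5].C1CC1[C:6](C1CC1)=[S:7]`

Which bonds have to be made and which broken, among C9-C6, C5-S7, C6-S7, C9-C2 and C4-C5, in `C[C:2](=[CH2:9])[C:4](C)=[CH2:5].C1CC1[C:6](C1CC1)=[S:7]>>C[C:2]1=[C:4](C)[CH2:5][S:7][C:6](C2CC2)(C2CC2)[CH2:9]1`?

As drawn, from left to right, this step is a hetero-Diels-Alder reaction of a diene with a thiocarbonyl compound.

What are the two molecules on the left? The diene `[CH2:9]=[C:2](C)[C:4](=[CH2:5])C` is a chain of four carbons, C9, C2, C4 and C5, with a double bond between C9 and C2 and another between C4 and C5. The thiocarbonyl compound `[S:7]=[C:6](C1CC1)C1CC1` has C6 doubly bonded to S7.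

What stands on the right? The product `C[C:4]1=[C:2](C)[CH2:9][C:6](C2CC2)(C2CC2)[S:7][CH2:5]1` is a single molecule with a six-membered ring of five carbons and one sulfur, in the order C2, C4, C5, S7, C6, C9.

Which bonds are new? C9-C6 forms and C5-S7 forms, each joining one end of the diene to one atom of the thiocarbonyl group.

Which bonds are gone? Three double bonds are lost. C6-S7 drops to a single bond, C9-C2 drops to a single bond, and C4-C5 drops to a single bond. C2-C4, single in the diene, rises to a double bond in the ring.

What sits at the reacting atoms? C9 and C5 are methylene ends. C2 and C4 each carry a methyl group. C6 carries two cyclopropyl groups.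

The energies are electronic, in the gas phase; the geometries come from B3LYP-D3(BJ)/def2-SVP and stay the same at both levels; a reaction energy is the difference between the separate, relaxed molecules of the two sides.

This step's reaction energy reads -16.9 kcal/mol at B3LYP/def2-SVP and -29.2 kcal/mol at B3LYP-D3(BJ)/def2-SVP, a shift of -12.3 kcal/mol.

Among the 160 steps counted for this class, the same change of level shifts the reaction energy by -11.5 kcal/mol in the median, by -14.2 kcal/mol to -7.9 kcal/mol in eight of ten; this step, one of those counted, lies inside that span.

With a further step of this class in hand, the estimate of the reaction energy at B3LYP-D3(BJ)/def2-SVP is the value at B3LYP/def2-SVP less 11.5 kcal/mol; 3.6 kcal/mol is the margin, that span's farthest reach from its median; that margin is on the change of level alone.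

Worked on this step, -16.9 kcal/mol less 11.5 kcal/mol makes -28.4 kcal/mol; at B3LYP-D3(BJ)/def2-SVP the calculation gives -29.2 kcal/mol; the difference, 0.8 kcal/mol, is inside the margin; the rule aside, 12.3 kcal/mol separates the value at B3LYP/def2-SVP from the value at B3LYP-D3(BJ)/def2-SVP.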